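`Cl[c:6]1nc[cH:4][n:8][n:2]1.CC(C)(C1CC1)[C:3]#[CH:9]`

Chlorine sits on C6 and hydrogen on C4 of a six-membered ring holding three nitrogen atoms, while C3 of the alkyne carries a quaternary carbon with two methyl groups and a cyclopropyl ring, and C9, the other alkyne carbon, carries hydrogen: `Cl[c:6]1nc[cH:4][n:8][n:2]1.CC(C)(C1CC1)[C:3]#[CH:9]>>CC(C)(C1CC1)[c:3]1[c:6](Cl)nc[cH:4][cH:9]1.[N:8]#[N:2]`. The step drawn here, read from left to right, is a Diels-Alder reaction of a triazine or pyridazine with an alkyne in which dinitrogen leaves in the same kinetic step. From the saddle point the path followed at this level leads down to the aromatic ring and dinitrogen and passes the bicyclic adduct's geometry without stopping at a minimum. In the ring of `Cl[c:6]1nc[cH:4][n:8][n:2]1`, N2 and N8 are bonded to each other. C6 stands between N2 and the third ring nitrogen, and C4 stands between N8 and an unlabelled ring carbon. Two ring atoms lie between C6 and C4 on each side, which places these two carbons opposite each other. The partner `[CH:9]#[C:3]C(C)(C)C1CC1` is a terminal alkyne, with C3 and C9 sharing its triple bond. Two bonds form, C6-C3 and C4-C9, joining the substituted alkyne carbon to the chlorine-bearing ring carbon and the terminal alkyne carbon to C4. Two bonds break, C6-N2 and N8-C4, and these breaks detach N2 and N8 from the ring as `N#N`, a molecule with a triple bond between its two nitrogen atoms, while the C3-C9 triple bond becomes an aromatic ring bond. The product `CC(C)([c:3]1[cH:9][cH:4]cn[c:6]1Cl)C1CC1` is a chloropyridine, a new six-membered ring with a single nitrogen atom, in which C6 bears chlorine, C3 bears the quaternary group, and C4 and C9 each bear one hydrogen. Barriers from the separated molecules, in electronic energy, in the gas phase, on geometries optimised at B3LYP-D3(BJ)/def2-SVP. Between B3LYP-D3(BJ)/def2-SVP and ωB97M-V/def2-TZVP this step's barrier moves by +6.6 kcal/mol: from 23.2 kcal/mol to 29.8 kcal/mol. In its class 296 steps are computed alike, median move +4.1 kcal/mol; eight of ten moves range from +3.0 kcal/mol to +6.4 kcal/mol: this step lies over the upper end of that span. The barrier at ωB97M-V/def2-TZVP of a next step computed alike is estimated by its barrier at B3LYP-D3(BJ)/def2-SVP with the class's median added, give or take 2.3 kcal/mol: for eight of ten or more of the counted steps the allowance was enough. The bare distance between this step's two barriers is 6.6 kcal/mol; the class's median added gives a sum of 27.3 kcal/mol, 2.5 kcal/mol away: outside the allowance. This step is not among the 296 steps counted.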